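In `C[c:2]1o[c:8](C)[cH:5][cH:9]1` the ring oxygen links C2 and C8, and C9 and C5 complete the five-membered ring. In `C/[N:1]=[CH:6]/c1ccoc1` the imine carbon C6 carries a furyl ring and one hydrogen, and N1 carries a methyl group. Each of the four atoms that will take on new bonds thus bears a group: a methyl on C2, a methyl on C8, the furyl ring on C6 and a methyl on N1.

What must happen to these two molecules? The reaction as drawn is `C[c:2]1o[c:8](C)[cH:5][cH:9]1.C/[N:1]=[CH:6]/c1ccoc1>>C[C@:2]12O[C@:8](C)([CH:5]=[CH:9]1)[N:1](C)[C@@H:6]2c1ccoc1`. C2-C6 forms and C8-N1 forms, two new bonds in the same step. C6-N1 drops to a single bond, C2-C9 and C5-C8 drop to single bonds, and C9-C5 rises to a double bond. At the transition state the reacting atoms C2, C9, C5, C8, N1 and C6 form a ring of six atoms.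

Where do the rivals part? Both make the same bonds, and they go by the names endo and exo. The endo path ends in `C[N:1]1[C@H:6](c2ccoc2)[C@:2]2(C)[CH:9]=[CH:5][C@@:8]1(C)O2`, the exo path in `C[N:1]1[C@@H:6](c2ccoc2)[C@:2]2(C)[CH:9]=[CH:5][C@@:8]1(C)O2`. These two products differ in the configuration at C6.

Which of the two should come to the lower barrier? The forecaster reasoned that the imine carries no acceptor group that could pull the paths toward endo. It thought that the two paths would therefore differ mainly through the room their groups need. The forecaster pictured the furyl ring close to the methyl groups on C2 and C8 in the endo arrangement. It pictured the methyl on N1 in that same place in the exo arrangement. The forecaster judged that the furyl ring would be the more demanding of the two groups. The forecaster reasoned that attraction between the furyl ring and the other ring would give back part of that cost in the endo arrangement. The forecaster expected that the exo path would have the lower barrier. It guessed a figure for the gap as well.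

Unless something else is named, an energy here is an electronic energy at ωB97M-V/def2-TZVP on geometries from B3LYP-D3(BJ)/def2-SVP in the gas phase and a barrier is counted from the separated molecules. The blind forecast that the exo path would have the lower barrier holds: the barrier in electronic energy above the separated molecules at ωB97M-V/def2-TZVP//B3LYP-D3(BJ)/def2-SVP in the gas phase on the exo path, 27.3 kcal/mol, is lower than that on the endo path, 30.4 kcal/mol. On the size of the gap, the blind forecast of 1.5 kcal/mol for the gap by which the exo path would lie below the other, both barriers taken in electronic energy above the separated molecules at ωB97M-V/def2-TZVP//B3LYP-D3(BJ)/def2-SVP in the gas phase, came out 1.6 kcal/mol too small, which counts as a hit.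

How do the two transition states stand against each other? In the calculation, the barrier in electronic energy above the separated molecules at ωB97M-V/def2-TZVP//B3LYP-D3(BJ)/def2-SVP in the gas phase of the exo path lies 3.1 kcal/mol below that of the endo path. For this pair, the exo path is favoured over the endo path, of the paths computed. A second pair of barriers stands beside these: the barrier in electronic energy above the separated molecules at B3LYP-D3(BJ)/def2-SVP in the gas phase on the exo path, 24.4 kcal/mol, is lower than that on the endo path, 28.9 kcal/mol.

What of the two products? Here the reaction energy in electronic energy between the separate, relaxed molecules of the two sides at ωB97M-V/def2-TZVP//B3LYP-D3(BJ)/def2-SVP in the gas phase on the endo path, -2.2 kcal/mol, and that on the exo path, -2.9 kcal/mol, are about the same.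

How far has each path come at its saddle point? The charges are IAO charges and the bond orders are of Wiberg's kind, in the IAO basis, at B3LYP-D3(BJ)/def2-SVP. Along the way, the transition state is central in both paths, and the two paths are about the same in the mean share of their change in bond order that the two forming bonds have made, the charge on C2 and the synchronicity, all at the transition state.

What then differs between the two saddle points? Take C8, the ring carbon bound for N1: the charge on C8 at the endo transition state, 0.25 e, is more negative than that at the exo transition state, 0.28 e. On the imine carbon, the charge on C6 at the endo transition state, -0.02 e, is more positive than that at the exo transition state, -0.05 e. On the imine nitrogen, the charge on N1 at the exo transition state, -0.28 e, is more positive than that at the endo transition state, -0.35 e.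

Does the charge on N1 go along with the barrier here?

In this pair the lower barrier in electronic energy above the separated molecules at ωB97M-V/def2-TZVP//B3LYP-D3(BJ)/def2-SVP in the gas phase goes with the less negative charge on N1 at the transition state.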